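Notes on this step, for later. Start at the reactant end, where every bond still stands as drawn: `COC[C:1]#[N+:8][S-:9].C[C:7](c1c(F)c(F)c(F)c(F)c1F)=[O:5]>>COC[C:1]1=[N:8][S:9][C@:7](C)(c2c(F)c(F)c(F)c(F)c2F)[O:5]1`. The step drawn here, read from left to right, is a 1,3-dipolar cycloaddition of a nitrile sulfide to a carbonyl group.

Left partner first. `COC[C:1]#[N+:8][S-:9]` is a short chain: a methyl group on an oxygen, that oxygen on a methylene carbon, and the methylene carbon on C1. C1 is triple-bonded to N8. N8 carries a formal positive charge, and S9, bonded to N8, carries a formal negative one. Right partner: `C[C:7](=[O:5])c1c(F)c(F)c(F)c(F)c1F` is a ketone. Its carbonyl carbon C7 bears a methyl group and a phenyl ring with fluorine on all five free positions, and O5 is double-bonded to C7.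

Now the drawn product, `COC[C:1]1=[N:8][S:9][C@:7](C)(c2c(F)c(F)c(F)c(F)c2F)[O:5]1`. Two bonds form: C1-O5 and S9-C7. C1-N8 drops to a double bond. O5-C7 drops to a single bond. The formal charges on N8 and S9 are gone in the drawing. O5 is now bonded to both C1 and C7, so the ring runs C1, N8, S9, C7, O5. The new ring as drawn has five members. C7 now carries four different groups: the methyl group, the fluorinated ring, O5 and S9. The chain on C1 and the fluorinated ring are drawn alike on both sides.

For these notes, unless something else is named, an energy here is an electronic energy at B3LYP-D3(BJ)/def2-SVP in the gas phase and a barrier is counted from the complex of the two partners. The charges are IAO charges and the bond orders are of Wiberg's kind, in the IAO basis.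

The path itself comes next, read from the reactant side. The path has a single stage. Where on it does the transition state lie? 46% of the stretch of the path in which the bonds change lies before the transition state. And how far have the two forming bonds come at that transition state? Early or late is judged here by the bond orders: on average the two forming bonds have come 36% of their way at the transition state (early under 40%, late over 60%), which makes it early; the place on the way, in per cent of the stretch, is a second measure. How high does that point stand? The climb comes out as a barrier of 12.4 kcal/mol above the complex of the two partners, in electronic energy at B3LYP-D3(BJ)/def2-SVP in the gas phase. Next to it stands a barrier of 14.5 kcal/mol above the complex of the two partners, in electronic energy at ωB97M-V/def2-TZVP//B3LYP-D3(BJ)/def2-SVP in the gas phase.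

Now to C1 and O5, and to S9 and C7, the atom pairs that end up bonded. The point at 50% of the stretch of the path in which the bonds change has an electronic energy at B3LYP-D3(BJ)/def2-SVP in the gas phase of 12.3 kcal/mol above the complex of the two partners, with 1.85 Å for C1-O5 (bond order 0.41), 2.55 Å for S9-C7 (0.39).

Back to C1-O5 and S9-C7, now on the product side of the transition state. The point at 97% of that stretch has an energy of -11.8 kcal/mol, with 1.39 Å for C1-O5 (bond order 1.00), 2.10 Å for S9-C7 (0.80). At 97% of that stretch the path is not yet at its end: the energy there lies 5.8 kcal/mol above the minimum at the product end of the path. The step carries a -17.6 kcal/mol reaction energy between the minima at the two ends of the path, in electronic energy at B3LYP-D3(BJ)/def2-SVP in the gas phase. On the same geometries the more reliable ωB97M-V/def2-TZVP puts this step's reaction energy about 7 kcal/mol lower than B3LYP-D3(BJ)/def2-SVP does, which would make it about -25 kcal/mol.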